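We put the step on the board: `C1[C@H]([C@]1(C(=O)NS(=O)(C1CC1)=O)NC([C@@H](n1c(C)[c:6]([Cl:4])nc(c1=O)N)c1ccccc1)=O)C=C.C1CC[NH:9]C1>>[c:6]1([NH+:9]2CCCC2)c(C)n([C@H](C(N[C@@]2(C(=O)NS(C3CC3)(=O)=O)[C@H](C=C)C2)=O)c2ccccc2)c(=O)c(n1)N.[Cl-:4]`. The forecaster reasoned that this step would separate charge in the gas phase. The change drawn is an attack of a neutral amine at a heteroaryl carbon that carries chlorine. Let us read the drawing slowly. C6-N9 forms and C6-Cl4 breaks; in the product N9 carries a positive charge and the chlorine has left as chloride. Next to C6 the ring holds a ring nitrogen on one side and the methyl-bearing carbon on the other, and the ring also carries an amino group and a carbonyl.

What would someone seeing only this reason toward? The forecaster judged the ring to be only modestly activated. The forecaster reasoned that the adjacent ring nitrogen and the carbonyl should withdraw electron density. The forecaster expected the amino group and the ring nitrogen bearing the side chain to donate strongly against that. The methyl group was thought to add some donation. The forecaster reasoned that attack at C6 would place negative charge mainly on the methyl-bearing carbon, where the carbonyl could give poor help. The forecaster expected some relief from a weak contact between the departing chloride and the hydrogen on N9.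

The forecaster also reasoned that the ring would stabilise an addition adduct poorly, so the transition state should be late. The forecaster expected the new bond from N9 to be largely formed there, though longer than a finished bond. The forecaster expected C6-Cl4 to be clearly stretched, with the hydrogen on N9 assisting the departure of chloride.

Now we turn to the calculation. Energies and structures are those of a neural network potential, OrbMol v2. Before we write any energy on the board, values are gas-phase electronic energy, measured from the complex of the two partners. For the step as a whole we note a 3.6 kcal/mol reaction energy, between the two end minima, with the products still together as an ion pair.

How high is the saddle point? The computation returns a 39.5 kcal/mol barrier. The blind forecast of 38.0 kcal/mol for the barrier ended up 1.5 kcal/mol too low. The barrier is counted from one conformer and arrangement of the partners, and a lower one is not ruled out.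

Next we want the bonds themselves. Charges and Wiberg bond orders are from GFN2-xTB. On the board we write C6-N9 with a bond order of 0.50 in the transition state and C6-Cl4 with a bond order of 0.70.

Now the distances. On the nitrogen side we have C6-N9 measuring 1.48 Å at the end of the path and a C6-N9 distance of 1.83 Å at the transition state. The forecast of 1.62 Å for C6-N9 was 0.21 Å too short. On the chlorine side we have C6-Cl4 measuring 1.74 Å in the path's first minimum and a C6-Cl4 distance of 1.98 Å at the saddle point. The guess of 2.30 Å for C6-Cl4 was 0.32 Å too long. The potential imitates ωB97M-V in def2-TZVPD. A correction fitted to DFT on steps of this kind lowered the energy of the saddle point by three tenths of a kcal/mol. A hydrogen bond that is not drawn joins a hydrogen on nitrogen of the pyrrolidine to a sulfonyl oxygen of the substrate at the saddle point.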